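How far along its path does the saddle point of this step lie, and does that go with the rest of its class?

Good question, so let us take it slowly and start from the drawing: `COC[C:3]1=[CH:5][CH:8]=[CH:7][C@@:6]1(C)[C:2](=O)OC>>COC[C:3]1=[C:6](C)[C@H:7]([C:2](=O)OC)[CH:8]=[CH:5]1`.

Look at the left side. C6 is the ring carbon with four carbon neighbours: C3 and C7 in the ring, a methyl group, and C2. C2 is the carbonyl carbon of a methyl ester group, doubly bonded to one oxygen and singly bonded to a methoxy oxygen. On one side of C6 stands C3, which bears a methoxymethyl group. On the other side stands C7, which bears a hydrogen, as do C8 and C5. The ring has five carbons. Its two double bonds are C3-C5 and C7-C8, and the single bond C8-C5 links them.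

Now look at the right side. C7 carries the ester group and its hydrogen. C6 keeps its methyl group and has lost the ester group, and C3 keeps its methoxymethyl group. The two double bonds of the ring now stand at C6-C3 and C8-C5, and the single bond C5-C3 links them. Each side has one stereocentre as drawn: C6 on the left, C7 on the right.

The step drawn here, read from left to right, is a [1,5]-sigmatropic shift of an acyl group around a cyclopentadiene ring.

What has to happen in this step, then? One bond forms and one breaks. C2-C7 forms and C2-C6 breaks, which takes the ester group from C6 to its ring neighbour C7. The ester group keeps all of its own atoms on the way, and C2 has its two oxygens on both sides. Four ring bonds change in the same step. C6-C3 rises to a double bond, and C8-C5 rises to a double bond. C7-C8 drops to a single bond, and C5-C3 drops to a single bond. Follow the hydrogens too: C5, C7 and C8 bear one each on both sides, and no hydrogen moves. The methyl group on C6 and the methoxymethyl group on C3 stay where they are drawn.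

A bond's progress is the share made of its change in Wiberg bond order from end to end of the path; the energies, electronic, in the gas phase, at B3LYP-D3(BJ)/def2-SVP, count from the minimum at the reactant end of the path. The barrier comes to 29.5 kcal/mol, the reaction energy to -0.3 kcal/mol. The saddle point has C2-C7 at 1.86 Å (bond order 0.45) and C2-C6 at 1.88 Å (bond order 0.43). On the mean the two forming and breaking bonds have come 51% of their way at the saddle point; the 97 steps of its class computed alike show a median of 50%, eight of ten between 48% and 52%: this step lies at the upper edge of that span, within a point of its end. Cut in two at their median reaction energy, -1.7 kcal/mol, these steps stand so: the half with the lower reaction energies has its saddle points at a median of 49%, the other half at 50%: within a point of each other: in this class the two halves do not part; this step is of the half with the higher reaction energies. Three classes computed alike, in the order of their median reaction energies, each with that median and with the median of how far the bonds have come at its saddle points: a 1,3-dipolar cycloaddition of a nitrile sulfide to an alkene, 662 steps: -34.8 kcal/mol, 27%; a Diels-Alder reaction of an azine with an alkene, 219 steps: -6.8 kcal/mol, 42%; this step's class, 97 steps: -1.7 kcal/mol, 50%. Eight of ten or more of the steps of this step's class keep within 2 points of its median; allow for as much on a next step of the class. At the more reliable ωB97M-V/def2-TZVP the median reaction energy for the 1,3-dipolar cycloaddition of a nitrile sulfide to an alkene would be about -45 kcal/mol in place of -34.8 kcal/mol. At ωB97M-V/def2-TZVP the median reaction energy for the Diels-Alder reaction of an azine with an alkene would be about -13 kcal/mol in place of -6.8 kcal/mol.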